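The forecaster's first thought went to what each side carries in this step: `O=[N+]([O-])c1ccc([C:2]#[N+:3][O-:6])cc1.FC(F)(F)[C:1]#[CH:4]>>O=[N+]([O-])c1ccc(-[c:2]2[n:3][o:6][cH:4][c:1]2C(F)(F)F)cc1`. The step drawn here, read from left to right, is a 1,3-dipolar cycloaddition of a nitrile oxide to an alkyne. Partner A is `O=[N+]([O-])c1ccc([C:2]#[N+:3][O-:6])cc1`, which bears C2, N3 and O6, and partner B is `[CH:4]#[C:1]C(F)(F)F`, which bears C1 and C4.

Partner A has a six-membered carbon ring with a nitro group on one side and, opposite it, the chain of C2, N3 and O6. As drawn, C2 is triply bonded to N3, N3 carries a positive formal charge and O6 a negative one. Partner B is a short alkyne with a triple bond between C1 and C4. C1 carries the trifluoromethyl group and C4 carries a hydrogen. Two bonds form, C2-C1 and O6-C4. In the drawn product they close a five-membered ring of C2, N3, O6, C4 and C1.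

The forecaster reasoned that both partners would be poor in electrons. It thought that the nitro group should lower the orbitals of partner A. It thought that the trifluoromethyl group should lower those of partner B. Neither pairing of frontier orbitals should then be especially strong, in the forecaster's view. The forecaster argued that the linear triple bond would also have to bend on the way to the transition state. It concluded that both points would push the barrier up.

The forecaster expected the two new bonds to be unequal at the transition state. It reasoned that C2-C1 should be the more developed of the two and that O6-C4 should be the longer one. It assumed that the trifluoromethyl group on C1 should stretch C2-C1 slightly. The forecaster judged that a strongly exothermic step with forming bonds still long should have an early transition state.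

Now the calculation, with the energies to begin with. Unless something else is named, an energy here is an electronic energy at M06-2X/def2-TZVP on geometries from B3LYP-D3(BJ)/def2-SVP in the gas phase and a barrier is counted from the complex of the two partners. Start with the frontier orbitals of the two molecules before they meet. Partner A carries the HOMO of partner A at -7.2 eV at B3LYP-D3(BJ)/def2-SVP and the LUMO of partner A at -3.1 eV at B3LYP-D3(BJ)/def2-SVP. Partner B carries the HOMO of partner B at -8.9 eV at B3LYP-D3(BJ)/def2-SVP and the LUMO of partner B at -0.3 eV at B3LYP-D3(BJ)/def2-SVP. Set across the two molecules, the gap from the HOMO of partner A to the LUMO of partner B at B3LYP-D3(BJ)/def2-SVP, 6.9 eV, is larger than the gap from the HOMO of partner B to the LUMO of partner A at B3LYP-D3(BJ)/def2-SVP, 5.8 eV.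

Next comes the price of reshaping each molecule for the transition state. On that price, the electronic distortion energy of partner B at B3LYP-D3(BJ)/def2-SVP in the gas phase, 7.6 kcal/mol, is smaller than that of partner A, 16.6 kcal/mol. Against that cost stands an electronic interaction energy of -16.6 kcal/mol between the two distorted partners at the transition state at B3LYP-D3(BJ)/def2-SVP in the gas phase.

How high is the climb? A first figure for it is a barrier of 7.5 kcal/mol at B3LYP-D3(BJ)/def2-SVP in the gas phase, in electronic energy, above the separated molecules. The main figure for this step is a barrier of 19.0 kcal/mol at M06-2X/def2-TZVP//B3LYP-D3(BJ)/def2-SVP in the gas phase, in electronic energy, above the complex of the two partners. The blind forecast of 13.0 kcal/mol for the barrier in electronic energy above the complex of the two partners at M06-2X/def2-TZVP//B3LYP-D3(BJ)/def2-SVP in the gas phase lies 6.0 kcal/mol under the calculated value. The step as a whole comes to a reaction energy of -80.6 kcal/mol at M06-2X/def2-TZVP//B3LYP-D3(BJ)/def2-SVP in the gas phase, in electronic energy, between the minima at the two ends of the path.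

The transition state itself comes next, beginning with the two new bonds. The optimised structure has C2-C1 measuring 2.29 Å at the transition state. The forecast of 2.25 Å for C2-C1 is 0.04 Å shorter than the calculated value and counts as a hit. The other new bond comes as O6-C4 measuring 2.21 Å. The forecast of 2.45 Å for O6-C4 is 0.24 Å longer than the calculated value. The guess that O6-C4 would be the longer of the two new bonds does not hold. For scale, the path closes with C2-C1 measuring 1.44 Å at the product end of the path and O6-C4 measuring 1.33 Å.

How much bond is there at this point? The charges are IAO charges and the bond orders are of Wiberg's kind, in the IAO basis, at B3LYP-D3(BJ)/def2-SVP. Charge moves between the molecules as well: partner A has given up 0.06 e of charge at the transition state, and partner B has taken up 0.06 e of charge at the transition state. The bonds drawn in the two partners stand at an N3-O6 bond order of 1.43 at the transition state, a C2-N3 bond order of 2.11 and a C1-C4 bond order of 2.58. Of the new bonds, the bond order of C2-C1 at the transition state, 0.24, and that of O6-C4, 0.24, are about the same. On average the two forming bonds stand at 20% of their change in bond order at the transition state, and C2-C1 and O6-C4 are about equally far along at the transition state. The calculation adds a synchronicity of 0.99 at the transition state. Along the path the bonds change in one stage. The blind forecast that the transition state would be early holds: this is an early transition state.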